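The bonds that have to be made, and the double bonds that have to give way, are named by the atom labels of `O=[C:7]=[CH:3]Br.C[Si](C)(C)OC[CH:5]=[O:4]>>C[Si](C)(C)OC[C@H:5]1[C@@H:3](Br)[C:7](=O)[O:4]1`. The step drawn here, read from left to right, is a [2+2] cycloaddition of a ketene with a carbonyl compound to a beta-lactone.

The ketene, `O=[C:7]=[CH:3]Br`, has C7 at its centre, with one double bond to an unlabelled oxygen and another to C3. C7 bears no hydrogen. C3 carries one hydrogen and one bromine atom. The aldehyde, `C[Si](C)(C)OC[CH:5]=[O:4]`, has a double bond between C5 and O4, and C5 also bears one hydrogen and a methylene carbon. That methylene carbon is bonded to an oxygen, and this oxygen is bonded to a silicon atom with three methyl groups, which makes the side chain a trimethylsilyl ether.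

Two bonds form. C3-C5 is a new bond between the bromine-bearing ketene carbon and the aldehyde carbon. C7-O4 is a new bond between the central ketene carbon and the aldehyde oxygen. C3-C7 drops to a single bond, and C5-O4 drops to a single bond. The double bond from C7 to its unlabelled oxygen stands on both sides of the equation, and the silyl ether stands unchanged on both sides as well.

The product, `C[Si](C)(C)OC[C@H:5]1[C@@H:3](Br)[C:7](=O)[O:4]1`, holds a new four-membered ring of C3, C5, O4 and C7. In this ring C7 is the carbonyl carbon of a cyclic ester, C3 bears the bromine and one hydrogen, and C5 bears one hydrogen and the side chain with the silyl ether. C3 and C5 are both drawn as stereocentres of defined configuration.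

B3LYP-D3(BJ)/def2-SVP for energies, geometries and harmonic frequencies alike, ideal gases at 298.15 K and 1 atm each; in this class two molecules meet at the saddle point, and barriers count from the separated molecules. A Gibbs free energy of activation adds to the electronic barrier the changes in zero-point energy, thermal enthalpy and, times minus the temperature, entropy. A correction of +15.5 kcal/mol leads from 11.9 kcal/mol in electronic energy to 27.4 kcal/mol in free energy. By itself the entropy term is +14.6 kcal/mol: two molecules that moved freely are one unit at the saddle point, and that motion is now vibration. 380 reactions of the class are counted: their median correction is +14.2 kcal/mol, and four of five run from +13.6 kcal/mol to +15.1 kcal/mol; here it lies over that range. For a further reaction of the class: its electronic barrier plus 14.2 kcal/mol, margin 0.9 kcal/mol: enough in at least four of five counted reactions. This reaction's own sum, 26.1 kcal/mol, misses the computed 27.4 kcal/mol by 1.3 kcal/mol: outside the margin.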